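`C=CC[N+:7](=[CH2:4])[O-:1].C/[CH:3]=[CH:2]/C`

The bonds that change in this cycloaddition lie in a ring of five reacting atoms: O1, N7 and C4 of the first partner, C3 and C2 of the second. The first partner, `C=CC[N+:7](=[CH2:4])[O-:1]`, carries a formal negative charge on O1 and a formal positive charge on N7, which is drawn with a double bond to the methylene carbon C4 and also bears an allyl group. The second partner is the alkene `C/[CH:3]=[CH:2]/C`, with a methyl group on each of C3 and C2. The product is `C=CC[N:7]1[CH2:4][C@@H:3](C)[C@H:2](C)[O:1]1`, in which the formal charges are gone.

Reading the drawn structures against each other gives the list of changes. C4-C3 forms and O1-C2 forms. C4-N7 drops to a single bond, and C3-C2 drops to a single bond. The allyl group on N7 is drawn alike on both sides of the reaction, and its own double bond takes no part.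

The structures leave several questions open. How does the energy run along the path from the complex to the ring? Where on that path does the transition state lie? How far have the two new bonds come at a given point? Do the bond changes come in one stage or in several?

Two conventions are needed for what comes next. On the energies: unless something else is named, an energy here is an electronic energy at B3LYP-D3(BJ)/def2-SVP in the gas phase, and a barrier is counted from the complex of the two partners. On the bonds: the bond orders are of Wiberg's kind, in the IAO basis.

The path is followed from the reactant end, and the quantities to look at there are the two distances across which the partners face each other. In the calculation, 1% into the stretch of the path in which the bonds change, the electronic energy at B3LYP-D3(BJ)/def2-SVP in the gas phase stands at 4.4 kcal/mol above the complex of the two partners; C4-C3 is 2.75 Å long (bond order 0.05), O1-C2 is 2.58 Å long (0.05).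

The next matter is the position of the saddle point. According to the computed path, the transition state lies at 47% of the stretch of the path in which the bonds change, and judged by how far the bond changes have come, the transition state is early. A separate marker for each new bond is the place where its own change reaches the midpoint: C4-C3 is half changed at 52% of the stretch of the path in which the bonds change, and O1-C2 is half changed at 59% of that stretch. On the question of stages, along the path the bonds change in one stage.

Beyond the saddle point, the same two distances and their bond orders are worth a second look, now on the product side of the path. There, 73% into the stretch of the path in which the bonds change, the electronic energy at B3LYP-D3(BJ)/def2-SVP in the gas phase stands at 2.7 kcal/mol above the complex of the two partners; C4-C3 is 1.79 Å long (bond order 0.80), O1-C2 is 1.92 Å long (0.63).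

What remains is the height of the climb itself. The optimised saddle point corresponds to a 14.3 kcal/mol barrier in electronic energy above the complex of the two partners at B3LYP-D3(BJ)/def2-SVP in the gas phase. A single-point energy on the same geometries yields a 17.6 kcal/mol barrier in electronic energy above the complex of the two partners at ωB97M-V/def2-TZVP//B3LYP-D3(BJ)/def2-SVP in the gas phase.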